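`c1cc(/[C:7]([CH:6]=[CH2:5])=[CH:11]/[CH:8]=[CH:1]\[CH3:4])co1>>c1cc([C:7](=[CH:6]/[CH3:5])/[CH:11]=[CH:8]\[CH:1]=[CH2:4])co1`

`CC(C)(C)O/[C:7]([CH:6]=[CH2:5])=[CH:11]/[CH:8]=[CH:1]\[CH3:4]>>CC(C)(C)O[C:7](=[CH:6]/[CH3:5])/[CH:11]=[CH:8]\[CH:1]=[CH2:4]`

Taken from left to right as drawn, each of the two reactions is a [1,7]-sigmatropic hydrogen shift.

Same in both: the 3-furyl member and the tert-butoxy member each carry a chain of seven carbons, in the sequence C5, C6, C7, C11, C8, C1, C4. On the left-hand side of each reaction, C5 is a methylene end and C4 is a methyl end holding H4. On the right-hand side, C4 is the methylene end and C5 is the methyl end holding the former H4. The bond changes are identical in the two reactions: H4-C5 forms and H4-C4 breaks. C7-C6, C8-C11 and C4-C1 each rise to a double bond, while C6-C5, C11-C7 and C1-C8 each drop to a single bond. The one thing changed from member to member is the group on C7. In the 3-furyl member it is a 3-furyl group, bonded through a ring carbon; in the tert-butoxy member it is a tert-butoxy group, bonded through its oxygen. On both sides of each reaction the group sits directly on C7, itself an atom whose bonds change, two bonds from C5 and four bonds from C4.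

Which member has the lower, that is the more negative, reaction energy is said only for differences above 1.0 kcal/mol; what is compared throughout is the electronic reaction energy in the gas phase; the structures of reactants and products were optimised once, at B3LYP-D3(BJ)/def2-SVP, and both levels use them; a reaction energy is, for both members, the difference between the reactant and the product, each at its lowest located minimum, left-hand side subtracted from right-hand side.

The 3-furyl member has a reaction energy of 0.9 kcal/mol at B3LYP-D3(BJ)/def2-SVP, the tert-butoxy member one of 0.9 kcal/mol: to the tenth the two values agree, too close to call.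

Taken at ωB97M-V/def2-TZVP, the reaction energy is -0.5 kcal/mol in the 3-furyl member's case and 1.0 kcal/mol in the tert-butoxy member's, so that the 3-furyl member lies 1.5 kcal/mol lower.

Subtracting the 3-furyl member's reaction energy from the tert-butoxy member's gives the energy of a formal exchange: the tert-butoxy member's reaction forwards, the 3-furyl member's backwards.

Putting ωB97M-V/def2-TZVP in place of B3LYP-D3(BJ)/def2-SVP shifts the 3-furyl member's reaction energy by -1.4 kcal/mol and the tert-butoxy member's by +0.1 kcal/mol; that takes the difference from 0.0 kcal/mol to +1.5 kcal/mol: a change of 1.5 kcal/mol.

For this class the count runs over 164 pairs, which draw on 66 reactions: the median shift of a reaction energy is 0.7 kcal/mol in size, the median change of a difference 1.2 kcal/mol; eight in ten differences change by 2.3 kcal/mol or less; for the 96 pairs that can be ranked at B3LYP-D3(BJ)/def2-SVP, the ranking at ωB97M-V/def2-TZVP is the same in 80, reversed in none and too close to call in 16; this pair is one of the pairs counted for the class.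

If a further pair from the class is to be judged, the difference at ωB97M-V/def2-TZVP can be put equal to the one at B3LYP-D3(BJ)/def2-SVP, a rule that is off by 2.3 kcal/mol or less eight times out of ten; the ranking is kept in 80 of 96 ranked pairs; in this class one reaction energy alone shifts no more than a difference changes: 0.7 kcal/mol against 1.2 kcal/mol in the median; the 2.3 kcal/mol reflects how the differences scatter, not how accurate either level is.

The rule, applied to this pair, misses by 1.5 kcal/mol, within the 2.3 kcal/mol allowed; at B3LYP-D3(BJ)/def2-SVP no lower member can be named, while at ωB97M-V/def2-TZVP the 3-furyl member lies lower.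

How often such an estimate holds was counted on some computed cases of the class; for further cases it may hold less often.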